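`C[C:4]#[N+:8][N-:6]c1ccccc1.CCO[C:7]#[CH:5]>>CCO[c:7]1[n:6](-c2ccccc2)[n:8][c:4](C)[cH:5]1`

`C[C:4]#[N+:8][N-:6]c1ccccc1.COC[C:7]#[CH:5]>>COC[c:7]1[n:6](-c2ccccc2)[n:8][c:4](C)[cH:5]1`

Taken from left to right as drawn, the one reaction is a 1,3-dipolar cycloaddition of a nitrile imine to an alkyne and so is the other.

One group separates the two reactions: the ethoxy member carries an ethoxy group on C7, and the methoxymethyl member carries a methoxymethyl group there. The left-hand side of each reaction holds two molecules. The first is the same nitrile imine in both members: C4 bears a methyl group and is triply bonded to N8, which carries a formal positive charge and is bonded to N6, and N6 carries a formal negative charge and a phenyl group. The second is a terminal alkyne, in which C5 bears a hydrogen atom and is triply bonded to C7. The right-hand side of each reaction is one molecule, built on a five-membered ring with two adjacent nitrogen atoms. The new bonds are C4-C5 and N6-C7, and they close that ring. C4-N8 and C5-C7, drawn triple on the left-hand side, are ring bonds on the right-hand side, and the formal charges on N6 and N8 are gone. C7 is thus itself an atom whose bonds change, and the varied group is attached to it on both sides. In the ethoxy member, the group's oxygen is bonded directly to C7. In the methoxymethyl member, the oxygen sits on a methylene carbon, and that carbon is bonded to C7. On the right-hand side, C7 is the ring carbon bonded to N6 and C5.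

Reaction energies are ranked with their signs, the more negative being the lower, and not ranked at 1.0 kcal/mol or less apart; a reaction energy is, for both members, the difference between the separate, relaxed molecules of the two sides, left-hand side subtracted from right-hand side; neither the kind of energy nor the medium changes: each number is an electronic reaction energy in the gas phase; the four numbers rest on the structures optimised at B3LYP-D3(BJ)/def2-SVP.

For the reaction energy at B3LYP-D3(BJ)/def2-SVP the calculation returns -113.5 kcal/mol for the ethoxy member and -109.7 kcal/mol for the methoxymethyl member, so that the ethoxy member lies 3.8 kcal/mol lower.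

The reaction energies at B3LYP-D3(BJ)/def2-TZVP are -105.6 kcal/mol (the ethoxy member) and -100.9 kcal/mol (the methoxymethyl member): the ethoxy member is lower in reaction energy by 4.7 kcal/mol.

Subtracting the ethoxy member's reaction energy from the methoxymethyl member's gives the energy of a formal exchange: the methoxymethyl member's reaction forwards, the ethoxy member's backwards.

Putting B3LYP-D3(BJ)/def2-TZVP in place of B3LYP-D3(BJ)/def2-SVP shifts the ethoxy member's reaction energy by +7.9 kcal/mol and the methoxymethyl member's by +8.8 kcal/mol: the difference goes from +3.8 kcal/mol to +4.7 kcal/mol, a change of 0.9 kcal/mol.

From 136 reactions of this class 114 pairs were formed and counted: a pair's difference changes by a median of 0.5 kcal/mol, against 8.6 kcal/mol for a reaction energy alone, both as sizes; in eight pairs out of ten the change is 0.9 kcal/mol or less; a lower member is named at B3LYP-D3(BJ)/def2-SVP in 87 pairs; at B3LYP-D3(BJ)/def2-TZVP that member stays lower in 85, gives way in none, and the call is too close in 2; this pair is part of that count.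

On a further pair from this class, take the difference at B3LYP-D3(BJ)/def2-TZVP to be its value at B3LYP-D3(BJ)/def2-SVP: within 0.9 kcal/mol of that value eight times out of ten; the ranking is kept in 85 of 87 ranked pairs; the 0.5 kcal/mol of a difference compares with 8.6 kcal/mol for a reaction energy on its own: at least double; whether either level is right in itself, these counts do not say.

This pair: a change of 0.9 kcal/mol in the difference, within the 0.9 kcal/mol that covers eight pairs in ten; and the ethoxy member keeps the lower reaction energy from B3LYP-D3(BJ)/def2-SVP to B3LYP-D3(BJ)/def2-TZVP.

How often such an estimate holds was counted on some computed cases of the class; for further cases it may hold less often.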